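Begin with what the drawing fixes: `FC(F)[CH2:6][OH:7].C[C:2](C)=[N:5]c1c(F)c(F)c(F)c(F)c1F>>FC(F)[CH:6]=[O:7].C[CH:2](C)[NH:5]c1c(F)c(F)c(F)c(F)c1F`. On the left, C6 carries a difluoromethyl group, the hydrogen H6 and the oxygen O7, and O7 carries H7. In the partner, C2 carries two methyl groups and is double-bonded to N5, and N5 carries a benzene ring with five fluorine atoms. Reading across the arrow, H6 passes from C6 to C2 and H7 passes from O7 to N5. So H6-C6 and O7-H7 break, while H6-C2 and H7-N5 form. C6-O7 rises to a double bond and C2-N5 drops to a single bond.

The step drawn here, read from left to right, is an uncatalysed transfer of two hydrogens from an alcohol to an imine.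

What has to be known next? The drawing gives no height for the saddle point between these two sides, and it leaves open whether the two sides differ in energy. A careful reader also asks what any such number is tied to. The saddle point and the minima on both sides were optimised at B3LYP-D3(BJ)/def2-SVP, and every other level here is a single point on those geometries. The level is B3LYP-D3(BJ)/def2-SVP in the gas phase, the energies are given in electronic energy and a barrier is counted from the separated molecules, unless something else is named.

How high is the saddle point at the level where it was found? The calculation returns a 20.8 kcal/mol barrier in electronic energy above the separated molecules at B3LYP-D3(BJ)/def2-SVP in the gas phase. And what separates the two sides? For that question the answer is a 1.6 kcal/mol reaction energy in electronic energy between the separate, relaxed molecules of the two sides at B3LYP-D3(BJ)/def2-SVP in the gas phase.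

Can one figure for this step be quoted with no level beside it? Testing that takes another basis set, so take B3LYP-D3(BJ)/6-31G(d) next. On the same geometries the calculation yields a 23.0 kcal/mol barrier in electronic energy above the separated molecules at B3LYP-D3(BJ)/6-31G(d)//B3LYP-D3(BJ)/def2-SVP in the gas phase. For the two sides it yields a 2.1 kcal/mol reaction energy in electronic energy between the separate, relaxed molecules of the two sides at B3LYP-D3(BJ)/6-31G(d)//B3LYP-D3(BJ)/def2-SVP in the gas phase. What is the size and direction of the shift? Set against B3LYP-D3(BJ)/def2-SVP, B3LYP-D3(BJ)/6-31G(d)//B3LYP-D3(BJ)/def2-SVP raises the barrier, counted from the separated molecules, by 2.2 kcal/mol; both barriers are in electronic energy in the gas phase.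

One basis set remains to be asked about, B3LYP-D3(BJ)/def2-TZVP. On those geometries the saddle point now stands at a 29.5 kcal/mol barrier in electronic energy above the separated molecules at B3LYP-D3(BJ)/def2-TZVP//B3LYP-D3(BJ)/def2-SVP in the gas phase. Between the two sides stands a 3.9 kcal/mol reaction energy in electronic energy between the separate, relaxed molecules of the two sides at B3LYP-D3(BJ)/def2-TZVP//B3LYP-D3(BJ)/def2-SVP in the gas phase. And the shift for this last case? Set against B3LYP-D3(BJ)/def2-SVP, B3LYP-D3(BJ)/def2-TZVP//B3LYP-D3(BJ)/def2-SVP raises the barrier, counted from the separated molecules, by 8.7 kcal/mol; both barriers are in electronic energy in the gas phase.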